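Groups beside the metal first, and I start from this complex: `[RhH:1]<-1(<-[C-:5]#[O+])(<-[C-]#[O+])(<-[CH2:3]=[CH:4]1[C@H](C1C(=O)C=C(OC)C(=O)C=1)c1ccc(O)cc1)<-[P](C1CCCCC1)(C1CCCCC1)C1CCCCC1>>[Rh:1]([C@@H:4]([CH3:3])[C@@H](c1ccc(O)cc1)C1=CC(C(OC)=CC1=O)=O)(<-[P](C1CCCCC1)(C1CCCCC1)C1CCCCC1)(<-[C-:5]#[O+])<-[C-]#[O+]` In the starting complex Rh1 bears tricyclohexylphosphine and two carbon monoxide ligands. I also find H1 on Rh1 and the alkene C3-C4 held side-on. C3 is the end carbon. C4 carries a branch with a quinone ring and a phenol ring. What happens here is a hydride shift from rhodium to the end carbon of a bound alkene. By the drawing, C3-H1 forms, and Rh1-H1 and Rh1-C3 break. The alkene starts turned across the bond from Rh1 to H1 and must line up on the way. The origin of structures and energies is OrbMol v2, which is a neural network potential. One arrangement of the ligands was computed. This is one step of the cycle, from a complex taken as formed.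

The forecaster had the drawing, the kind of step and a note on the starting form, and no number. It pictured a crowded hydride with the alkene lying in the metal's equatorial plane. It reasoned that the alkene had to turn about its hold on the metal before the hydrogen could move, and that this turn gave up back-donation from a metal already drained by the carbon monoxide ligands, so much of the barrier went there. It judged that the donating phosphine made the hydride more mobile yet hindered the turn of so bulky an alkene. It thought that a secondary alkyl built beside that phosphine added strain, which put the barrier somewhat above that of the linear mode. It weighed a strong metal-carbon bond, a new carbon-hydrogen bond and relief of crowding against lost coordination and a hindered alkyl, and settled on a step slightly downhill. It pictured the saddle point as compact and hydride-like, with the metal-hydrogen bond only slightly stretched and the carbon-hydrogen contact still long.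

Now the calculation. OrbMol v2 imitates ωB97M-V/def2-TZVPD; a small network trained at this level on like steps corrected the electronic energies. Zero-point energy is missing from the electronic energies, while a hydrogen moves in this step. Barriers start from the starting minimum, in gas-phase electronic energy. The step climbs an activation barrier of 18.0 kcal/mol. The path began from one initial conformer. The forecast of 13.0 kcal/mol for the barrier ended up 5.0 kcal/mol too low. Counted from the start, the final form is 2.1 kcal/mol lower. The forecast of -1.0 kcal/mol for end minus start turned out 1.1 kcal/mol too high. The end form faces a return barrier of 20.1 kcal/mol.

My eye goes to the moving hydrogen. Rh1-H1 goes from 1.56 Å before the step to 1.63 Å at the saddle. For Rh1-H1 in the transition state the guess, 1.63 Å, equals what was computed. C3-H1 is 1.53 Å at the saddle and 1.09 Å after the step. For C3-H1 in the transition state the forecast was 1.70 Å, 0.17 Å too long. Next I look at the metal and the alkene carbons. Rh1-C3 is 2.25 Å at the saddle point, and at the transition state Rh1-C4 reads 2.15 Å. The angle C4-Rh1-H1 measures 74° in the transition structure, and the angle Rh1-H1-C3 is 90° in the transition state. C4-C3 passes from 1.40 Å before the step to 1.43 Å at the transition state and to 1.54 Å after the step. Last I check the carbon monoxide ligand that carries C5. Rh1-C5 moves from 1.93 Å before the step to 1.97 Å at the saddle point and to 1.87 Å after the step.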